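The moving part in each molecule here is a single bond that links one aromatic ring to another. In compound P, `C=C[CH2:5][n:4]1c(=O)c2ccccc2[cH:6][c:7]1-[c:1]1[c:2]([CH:8]=C)cc(OC)c(OC)[cH:9]1`, the bond C7-C1 joins a carbon of an isoquinolinone to a benzene ring with a vinyl group and two methoxy groups, and the ring nitrogen N4 holds an allyl group. In compound Q, `COC(=O)c1ccc2c(c1)NC(=O)/C2=C(\Nc1c[cH:13][c:17](-[n:10]2[c:11]([CH2:15]N3CCN(C)CC3)cc[cH:18]2)[c:19]([CH3:16])c1)c1ccccc1`, the bond N10-C17 joins the nitrogen of a pyrrole to a benzene ring. Alike in the pair are the benzene ring on one side of the axis and the single bond between ring atoms. The difference lies in the axis atoms and the partner ring: carbon meets carbon in compound P, with a fused lactam as partner, whereas nitrogen meets carbon in compound Q, with a pyrrole as partner.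

The step, each time, is a rotation around the bond that joins two aromatic rings, through the flat form. Reading each drawing starts from the atoms flanking the axis, and these atoms meet during the passage. Both geometries and energies were obtained with a neural network potential, OrbMol v2. In the first molecule the vinyl group and the allyl group stand on opposite rings. Of the four atoms beside the axis of compound P, C6 bears a hydrogen, N4 bears a methylene carbon, C9 bears a hydrogen and C2 bears an alkene or imine carbon. Going through the plane brings N4 of compound P past C9 and C6 past C2. Gas-phase electronic energy is meant, measured from the starting form. The computation yields a barrier of 22.7 kcal/mol for compound P. One starting conformer of each molecule was followed. The angle between the two ring planes of compound P reads 13° at the top of the barrier, against about 90° in the starting form and about 80° in the final form. In the drawing, H5 sits on the allyl methylene and H9 on C9. At the top of the barrier, where N4 of compound P meets C9, H5···H9 is down to 1.84 Å. The group joined through C2-C8 of compound P turns as well. The second minimum of compound P sits 1.2 kcal/mol above the first. The potential imitates ωB97M-V with def2-TZVPD.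

In the second molecule the arm on C11 ends in a methylpiperazine ring, and the benzene ring leads through an amino link to an oxindole with a methyl ester. Around N10-C17 of compound Q, C19 bears a methyl group, C13 bears a hydrogen, C11 bears a methylene carbon and C18 bears a hydrogen. In the flat form of compound Q C11 lines up with C13, and C18 with C19. The second computation yields a 15.5 kcal/mol barrier for compound Q. At the top of the barrier the twist about N10-C17 of compound Q comes to 2°; it is about 80° in the starting form and about 75° in the final form. The torsion angle C11-N10-C17-C19 of compound Q measures 180° at the top of the barrier. In the drawing, H15 sits on the methylene at C11, H13 on C13, H18 on C18 and H16 on the methyl group at C19. Where C11 of compound Q passes C13, H15···H13 closes to 1.93 Å at the top of the barrier, and at the top of the barrier, where C18 of compound Q meets C19, H18···H16 is down to 1.93 Å. N10-C17 of compound Q reads 1.44 Å at the top of the barrier, against 1.43 Å in the starting form and 1.43 Å in the final form. The angle N10-C17-C19 of compound Q is 120° in the starting form, 124° at the top of the barrier and 120° in the final form. The end of compound Q lies at 0.3 kcal/mol against the start, which counts as level. One way over the top was located per molecule, and others may exist. Setting the pair side by side takes the two barrier values alone, each read from its own starting form. From compound Q to compound P the barrier goes up by 7.2 kcal/mol. The flanking groups, the partner rings and the axis atoms all change between the two drawings. These are different molecules, so a gap in barrier need not come from the axis alone.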